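Start with what is drawn. `COC(=O)[CH:3]=[N+:7]=[N-:9]` has the ester group directly on C3, the carbon end of the diazo unit, while N9 at the far end carries no group and N7 sits in the middle. `Fc1cc(F)cc(C[C:8]#[CH:1])c1` is a terminal alkyne: C1 carries a hydrogen, and C8 carries the methylene that links it to the difluorophenyl ring. So one end of each partner is substituted and the other is bare, and the two partners can meet in two orientations.

The fork, then. In `COC(=O)[CH:3]=[N+:7]=[N-:9].Fc1cc(F)cc(C[C:8]#[CH:1])c1>>COC(=O)[C@H:3]1[N:7]=[N:9][CH:1]=[C:8]1Cc1cc(F)cc(F)c1`, C3-C8 and N9-C1 form; this one goes by the name substituted carbon at carbon. In `COC(=O)[CH:3]=[N+:7]=[N-:9].Fc1cc(F)cc(C[C:8]#[CH:1])c1>>COC(=O)[C@@H:3]1[N:7]=[N:9][C:8](Cc2cc(F)cc(F)c2)=[CH:1]1`, C3-C1 and N9-C8 form; this one is substituted carbon at nitrogen. Each way two bonds form and a five-membered ring closes through C3, N7 and N9 plus the two alkyne carbons. C3-N7 drops to a single bond and C1-C8 goes from a triple to a double bond on both paths. The products differ only in where the methylene-bearing carbon ends up.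

What would one guess from the structures alone? The forecaster reasoned that the ester group would leave the diazo partner electron-poor. The forecaster assumed that the filled orbital of the alkyne would reach into the empty orbital of that partner. The forecaster thought that the empty orbital would sit mainly on C3 and that the filled orbital would be larger on C1. It argued that C3 should pair with C1 and N9 with C8. The forecaster judged that C8 with its benzyl group would sit badly beside the ester-bearing C3. The forecaster expected that the substituted carbon at nitrogen path would have the lower barrier.

Here the level is ωB97M-V/def2-TZVP//B3LYP-D3(BJ)/def2-SVP in the gas phase, energies are told in electronic energy and a barrier is measured from the separated molecules, save where something else is named. The blind forecast that the substituted carbon at nitrogen path would have the lower barrier does not hold: the barrier in electronic energy above the separated molecules at ωB97M-V/def2-TZVP//B3LYP-D3(BJ)/def2-SVP in the gas phase on the substituted carbon at carbon path, 18.6 kcal/mol, and that on the substituted carbon at nitrogen path, 17.9 kcal/mol, are about the same.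

Now the saddle points themselves. Both have the reacting atoms in a ring of five atoms, and both are s-trans: the carbonyl oxygen lies on the side of its bond to C3 away from the double bond C3-N7. A note for reading the progress figures: bond orders are Wiberg bond orders in the IAO basis, at B3LYP-D3(BJ)/def2-SVP.

Take the substituted carbon at carbon path. C3-C8 has covered 31% of the way to its product bond order at the transition state of the substituted carbon at carbon path, and N9-C1 has covered 28% of the way to its product bond order. On average the two forming bonds stand at 30% of their change in bond order.

Same bookkeeping for the substituted carbon at nitrogen path. C3-C1 has covered 32% of the way to its product bond order at the transition state of the substituted carbon at nitrogen path, and N9-C8 has covered 26% of the way to its product bond order. On average the two forming bonds stand at 29% of their change in bond order.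

Placing both saddle points along their paths, the transition state is early in both paths.

Now the verdict on the two barriers. The barrier in electronic energy above the separated molecules at ωB97M-V/def2-TZVP//B3LYP-D3(BJ)/def2-SVP in the gas phase of the substituted carbon at nitrogen path and that of the substituted carbon at carbon path lie 0.7 kcal/mol apart, which counts as about the same. For my notes, plainly: the substituted carbon at nitrogen path and the substituted carbon at carbon path lie too close to name a winner.

What can be set side by side at the two transition states? On the forming bonds, the mean share of their change in bond order that the two forming bonds have made at the transition state of the substituted carbon at carbon path, 30%, and that at the transition state of the substituted carbon at nitrogen path, 29%, are about the same. The balance between the two forming bonds is the next question, and here the synchronicity at the transition state of the substituted carbon at nitrogen path, 0.89, is smaller than that at the transition state of the substituted carbon at carbon path, 0.95.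

Turning to the product side, the reaction energy in electronic energy between the separate, relaxed molecules of the two sides at ωB97M-V/def2-TZVP//B3LYP-D3(BJ)/def2-SVP in the gas phase on the substituted carbon at carbon path, -49.3 kcal/mol, and that on the substituted carbon at nitrogen path, -49.1 kcal/mol, are about the same.

One more line to keep, from the energies of the geometry optimisation itself: the barrier in electronic energy above the separated molecules at B3LYP-D3(BJ)/def2-SVP in the gas phase on the substituted carbon at carbon path, 12.9 kcal/mol, and that on the substituted carbon at nitrogen path, 12.3 kcal/mol, are about the same.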